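Which bonds have to be made and broken in `O=[C:9]=[CH:8]/[CH:3]=[C:4](/F)[CH:1]=[CH2:2]>>O=[C:9]1[CH2:2][CH:1]=[C:4](F)[CH:3]=[CH:8]1`, and what does the calculation give for its barrier?

As drawn, from left to right, this step is a six-electron ring closure of a dienylketene to a cyclohexa-2,4-dienone. The bond to be made is C9-C2, and none is broken. C9 is the central carbon of the ketene, double-bonded to oxygen and to C8, and C2 is the methylene end of the open chain, double-bonded to C1. Along that chain C3-C4 is a double bond, C4 bears the fluorine, and C8 and C1 stand cis across C3-C4. C9-C8, C3-C4 and C1-C2 each drop to a single bond, and C8-C3 and C4-C1 each rise to a double bond. New in the product is a six-membered ring, closed by C9-C2, in which C9 is the carbonyl carbon and C2 a methylene group.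

Counted from the reactant at its lowest located minimum: electronic energies, gas phase, geometries from B3LYP-D3(BJ)/def2-SVP throughout. -2.1 kcal/mol: by so much this step's barrier moves from B3LYP/def2-SVP, 15.4 kcal/mol, to B3LYP-D3(BJ)/def2-SVP, 13.3 kcal/mol. In its class, 115 steps computed alike, the same change comes to -2.0 kcal/mol in the median and to between -3.6 kcal/mol and -1.0 kcal/mol in eight of ten: this step lies inside that span. For a next step of this class computed alike, add the class's median to its barrier at B3LYP/def2-SVP and allow 1.6 kcal/mol either way for the barrier at B3LYP-D3(BJ)/def2-SVP: of the steps counted, eight of ten or more bear that out. Left as it stands, this step's 15.4 kcal/mol at B3LYP/def2-SVP lies 2.1 kcal/mol from its barrier at B3LYP-D3(BJ)/def2-SVP; adding the median gives 13.4 kcal/mol and leaves 0.1 kcal/mol: within the allowance. This step is itself among the 115 steps counted.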